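Student: When this amine meets this bromide, which bonds change, and where on the path does the transition state lie?

Tutor: Let us start with the drawing and stay with it for a moment. The amine is `C[N:5](C)Cc1cccc(F)c1`. Its nitrogen, N5, is neutral and carries three carbon groups: two methyl groups and a methylene that links it to a benzene ring. On that ring, a fluorine atom stands meta to the methylene. The other partner is `C#C[CH2:8][Br:1]`. Its C8 is a methylene with Br1 on one side and a carbon-carbon triple bond on the other, and the far carbon of that triple bond carries a hydrogen.

The whole step as drawn is `C[N:5](C)Cc1cccc(F)c1.C#C[CH2:8][Br:1]>>C#C[CH2:8][N+:5](C)(C)Cc1cccc(F)c1.[Br-:1]`. Compare the two sides atom by atom. On the right, N5 carries a fourth carbon group, C8, and a positive formal charge, while Br1 stands alone as bromide with a negative formal charge. Thus N5-C8 forms and C8-Br1 breaks. The methyl groups, the ring, the fluorine atom and the triple bond appear on both sides unchanged. The step drawn here, read from left to right, is a Menshutkin reaction (an amine with an alkyl halide). The path has a single stage.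

To follow the path, we need two conventions. For the energies, the level is B3LYP-D3(BJ)/ma-def2-SVP (with p functions on hydrogen) in a conductor-like polarizable continuum model of acetonitrile and the energies are given in electronic energy, unless something else is named; a barrier is counted from the complex of the two partners; the geometries were optimised in that medium too. For the bonds, the bond orders are of Wiberg's kind, in the IAO basis.

Now keep your eye on C8 and its distances to N5 and Br1. Where do these atoms stand on the rising side of the path? At 24% of the stretch of the path in which the bonds change the electronic energy at B3LYP-D3(BJ)/ma-def2-SVP (with p functions on hydrogen) in a conductor-like polarizable continuum model of acetonitrile is 4.8 kcal/mol above the complex of the two partners, with N5-C8 at 2.46 Å (bond order 0.15), C8-Br1 at 2.31 Å (0.65).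

Where does the transition state lie? The transition state lies at 36% of the stretch of the path in which the bonds change. Judged by how far the bond changes have come, the transition state is early.

How high is that point? For this step the calculation has a barrier of 5.6 kcal/mol in electronic energy above the complex of the two partners at B3LYP-D3(BJ)/ma-def2-SVP (with p functions on hydrogen) in a conductor-like polarizable continuum model of acetonitrile. Beside it stands a barrier of 12.2 kcal/mol in electronic energy above the complex of the two partners at ωB97M-V/def2-TZVP//B3LYP-D3(BJ)/ma-def2-SVP (with p functions on hydrogen) in a conductor-like polarizable continuum model of acetonitrile.

Past the top, look again at C8 and its distances to N5 and Br1. At 98% of the stretch of the path in which the bonds change the electronic energy at B3LYP-D3(BJ)/ma-def2-SVP (with p functions on hydrogen) in a conductor-like polarizable continuum model of acetonitrile is 16.7 kcal/mol below the complex of the two partners, with N5-C8 at 1.66 Å (bond order 0.83), C8-Br1 at 2.98 Å (0.04). At 98% of that stretch the path is not yet at its end: the energy there lies 10.5 kcal/mol above the minimum at the product end of the path. The calculation finds a -27.2 kcal/mol reaction energy in electronic energy between the minima at the two ends of the path at B3LYP-D3(BJ)/ma-def2-SVP (with p functions on hydrogen) in a conductor-like polarizable continuum model of acetonitrile.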